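In `CC[CH:3]=[C:8]=O.C1C[CH:7]=[CH:1]1>>CC[C@@H:3]1[C:8](=O)[C@H:1]2CC[C@@H:7]12`, an ethyl group sits on C3 of the ketene, next to C8, and each of C7 and C1 in the ring alkene has a ring methylene beside it. The step drawn here, read from left to right, is a [2+2] cycloaddition of a ketene with an alkene to a cyclobutanone. The ketene here is ethylketene, `CC[CH:3]=[C:8]=O`: C3 also bears one hydrogen, while C8 bears the oxygen and no hydrogen. The alkene is cyclobutene, `C1C[CH:7]=[CH:1]1`, a four-membered ring in which C7 and C1 each bear one hydrogen. On the right stands `CC[C@@H:3]1[C:8](=O)[C@H:1]2CC[C@@H:7]12`, a bicyclic ketone of two four-membered rings that share C1 and C7: one ring runs through C3, C8, C1 and C7, and the other closes through the two methylene carbons. The new bonds are C3-C7 and C8-C1. C3-C8 drops to a single bond, and C1-C7 drops to a single bond. Both levels are run on one set of geometries, from B3LYP-D3(BJ)/def2-SVP; a reaction energy is the difference between the separate, relaxed molecules of the two sides; electronic energies in the gas phase are used throughout. From B3LYP/def2-SVP to B3LYP-D3(BJ)/def2-SVP this step's reaction energy goes from -26.1 kcal/mol to -32.6 kcal/mol: the reaction energy shifts by -6.5 kcal/mol. Among the 85 steps counted for this class, shifts run from -7.5 kcal/mol to -5.0 kcal/mol in eight cases of ten, with a median of -6.2 kcal/mol; this step, one of those counted, lies inside that span. Given a further step of the class, take 6.2 kcal/mol off the value at B3LYP/def2-SVP, and the result estimates its reaction energy at B3LYP-D3(BJ)/def2-SVP; the margin is 1.3 kcal/mol, as far as that span reaches from the median; the margin tells how well the one level can stand in for the other in this class, not how accurate either is. On this step: -26.1 kcal/mol less 6.2 kcal/mol gives -32.3 kcal/mol; the value computed at B3LYP-D3(BJ)/def2-SVP is -32.6 kcal/mol; 0.3 kcal/mol apart, inside the margin.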